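Drawn flat, the reactant `C[C@H]1C[CH2:2]/[C:8]1=[N:3]\[OH:5]` is a four-membered carbon ring. One ring atom, C8, carries an exocyclic double bond to N3, and N3 carries the hydroxyl group made of O5 and H5. C8 has two ring neighbours. One is the methylene carbon C2. The other is the stereocentre that bears the methyl group, and it keeps all its bonds. The product `CC[C@H](C)C#[N+][O-]` is an open chain.

Which bonds have to change? The labelled equation is `C[C@H]1C[CH2:2]/[C:8]1=[N:3]\[OH:5]>>C[C@@H](C[CH3:2])[C:8]#[N+:3][O-:5]`. C2-C8 breaks, so the ring opens. O5-H5 breaks and C2-H5 forms, so the hydroxyl hydrogen ends up on the former ring methylene, which becomes a methyl end. C8 is drawn with a triple bond to N3 in the product, and formal charges appear on N3 and O5. The reacting atoms H5, O5, N3, C8 and C2 form a ring of five atoms at the transition state.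

What would one expect from these structures alone? The forecaster reasoned that H5 must reach a carbon still attached to C8, so that the carbon-carbon bond would have to stretch before the transfer became possible. It therefore expected ring opening to come first and the hydrogen shift second, a path in two stages through a single transition state. Within the shift, the forecaster thought that the oxygen-hydrogen bond would have to lengthen before the carbon-hydrogen bond could form. The forecaster judged that the relief of opening the ring and the cost of making the charged product would roughly balance, and it expected a central transition state for that reason. The forecaster assumed that a cramped hydrogen shift coupled to carbon-carbon scission would be costly, and it expected the opening of the small ring to reduce that cost.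

Two conventions are needed before following the path. On energies, barriers are counted from the minimum at the reactant end of the path; unless something else is named they are given in electronic energy, in the gas phase, at B3LYP-D3(BJ)/def2-SVP. On the bonds, by bond order is meant the Wiberg bond order in the IAO basis, by charge the IAO charge.

Where do the three bonds stand in the opening part of the stretch? The thing to watch is how close H5 has come to C2 while it sits on O5: at 25% of the stretch of the path in which the bonds change the electronic energy at B3LYP-D3(BJ)/def2-SVP in the gas phase is 34.6 kcal/mol above the minimum at the reactant end of the path, with C2-H5 at 1.80 Å (bond order 0.10), C2-C8 at 1.87 Å (0.79), O5-H5 at 0.99 Å (0.75).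

How high is the top? The calculation finds a 56.9 kcal/mol barrier in electronic energy above the minimum at the reactant end of the path at B3LYP-D3(BJ)/def2-SVP in the gas phase. A second level on the same geometry yields a 61.6 kcal/mol barrier in electronic energy above the minimum at the reactant end of the path at ωB97M-V/def2-TZVP//B3LYP-D3(BJ)/def2-SVP in the gas phase. Regarding the height, the blind forecast of 40.0 kcal/mol for the barrier in electronic energy above the minimum at the reactant end of the path at B3LYP-D3(BJ)/def2-SVP in the gas phase was 16.9 kcal/mol too low.

Where along the stretch does that top lie? The blind forecast that the transition state would be central holds: judged by how far the bond changes have come, the transition state is central.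

Do the changes come in separate portions? On the shape of the path, the forecast that the path would run in two stages does not hold: along the path the bonds change in one stage.

And the sequence within the hydrogen transfer? The forecast that O5-H5 would change before C2-H5 along the path stays open: the calculation does not settle it.

What is left to look at near the product end? There the question is how far C2 has moved from C8 and H5 from O5: at 96% of the stretch of the path in which the bonds change the electronic energy at B3LYP-D3(BJ)/def2-SVP in the gas phase is 28.9 kcal/mol above the minimum at the reactant end of the path, with C2-H5 at 1.10 Å (bond order 0.90), C2-C8 at 2.33 Å (0.04), O5-H5 at 1.82 Å (0.06).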